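In `COC(=O)Cc1cc[n:3]cc1.C[C:7](=[O:9])[O:4][OH:5]>>COC(=O)Cc1cc[n+:3]([O-:5])cc1.C[C:7]([OH:9])=[O:4]` the reacting atoms are N3, a bare ring nitrogen, and the peroxy chain O4-O5-H5 of the peracid, with O4 on the carbonyl carbon C7 and O9 as the carbonyl oxygen.

The step drawn here, read from left to right, is an oxidation of a pyridine at nitrogen to its N-oxide by a peracid.

What are the four molecules? `COC(=O)Cc1cc[n:3]cc1` is a pyridine, a six-membered ring with one nitrogen atom. Its substituent is a methylene group on the ring carbon across from N3, and that methylene group bears a methyl ester group. `C[C:7](=[O:9])[O:4][OH:5]` is peracetic acid, with a methyl group on C7. On the product side stand `COC(=O)Cc1cc[n+]([O-])cc1`, the oxide of that pyridine, and `CC(=O)O`, acetic acid.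

Which bonds are new on the product side? N3-O5 forms, between the ring nitrogen and the terminal peroxy oxygen. H5-O9 forms, placing the hydrogen on the carbonyl oxygen of the peracid.

Which bonds are gone? O5-H5 breaks, and O5-O4 breaks. O5 leaves the peracid and ends as the one oxygen on N3.

What happens at C7? O4-C7 rises to a double bond, and C7-O9 drops to a single bond. O4 is the carbonyl oxygen of the acid, and O9 is its hydroxyl oxygen.

Where do formal charges stand? Every atom of the two reactants is neutral as drawn. In the oxide, N3 bears a formal positive charge and O5 a formal negative charge.

The geometries, the harmonic frequencies and the energies all come from one level, B3LYP-D3(BJ)/def2-SVP in the gas phase; for both reaction energies the reactant side's energy is taken off the product side's: a difference between the separate, relaxed molecules of the two sides; throughout this class two molecules become two others; 298.15 K, every species an ideal gas at 1 atm.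

The electronic reaction energy of this step, -25.7 kcal/mol, becomes -24.6 kcal/mol in free energy: the correction amounts to +1.1 kcal/mol.

By itself the entropy term is +0.8 kcal/mol: no molecule is gained or lost, so little free motion is traded for vibration or back; the remaining +0.3 kcal/mol of the correction comes from zero-point energy and thermal enthalpy.

Class aside, over 2,071 computed steps in which two molecules become two others, none larger than 23 non-hydrogen atoms, the median correction is +1.9 kcal/mol, four in five from +0.1 kcal/mol to +3.7 kcal/mol; where no class is known, add 1.9 kcal/mol to the electronic reaction energy and keep a margin of 1.8 kcal/mol. A step run backwards has the opposite correction, though, so that estimate holds only for steps like those counted.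

Narrowed to this class (58 counted steps) the median correction is +1.0 kcal/mol and four in five fall between +0.8 kcal/mol and +1.7 kcal/mol; this step lies inside that range.

For a further step of the class: add 1.0 kcal/mol to its electronic reaction energy to obtain the one in free energy; margin 0.7 kcal/mol, that range's farthest reach from its median; both margins are on the correction between the two kinds of energy, neither on the level's own error.

For this step the count of molecules alone leads to -23.8 kcal/mol, the calculation to -24.6 kcal/mol: a gap of 0.8 kcal/mol, inside the count's margin of 1.8 kcal/mol.

By the class's rule the estimate is -25.7 kcal/mol plus 1.0 kcal/mol, or -24.7 kcal/mol: a gap of 0.1 kcal/mol to the computed -24.6 kcal/mol, inside that rule's margin of 0.7 kcal/mol; here the class's rule comes nearer.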